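`c1cncc([C:4]2([N+:5](=[O:8])[O-:9])CC[CH2:1]2)c1`

Three bonds are at stake: H1-O9 has to form, H1-C1 has to break and C4-N5 has to break. Take nothing beyond that on trust, and start from the drawing. The step as drawn is `c1cncc([C:4]2([N+:5](=[O:8])[O-:9])CC[CH2:1]2)c1>>[O:8]=[N:5][OH:9].c1cncc([C:4]2=[CH:1]CC2)c1`. The step drawn here, read from left to right, is a five-centre loss of nitrous acid from a nitroalkane.

The reactant, `[O:8]=[N+:5]([O-:9])[C:4]1(c2cccnc2)CC[CH2:1]1`, is a four-membered carbon ring. C4 is a ring atom that carries two groups: the nitro group, bonded through N5, and the pyridine ring, bonded through one of its carbons. C1 is the ring neighbour of C4, and H1 is one of the two hydrogens on C1. The two remaining ring atoms are plain methylene carbons, and no bond to them is drawn as changing. N5 bears a formal positive charge, O9 a formal negative one, and O8 is double-bonded to N5. On the other side stand two molecules. One is nitrous acid, `[O:8]=[N:5][OH:9]`, in which O9 carries the former H1. The other is `[CH:1]1=[C:4](c2cccnc2)CC1`, which keeps the four-membered ring and the pyridine ring; C1-C4 rises to a double bond in it.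

A drawing gives neither a height nor a sequence, so both have to be asked of the calculation. Two conventions apply to every number below. The level is B3LYP-D3(BJ)/def2-SVP in the gas phase, the energies are given in electronic energy and a barrier is counted from the minimum at the reactant end of the path, unless something else is named. Likewise, the bond orders are of Wiberg's kind, in the IAO basis and the charges are IAO charges.

Take C4-N5, H1-C1 and H1-O9: what are their lengths and bond orders, and at what energy? At 50% of the stretch of the path in which the bonds change, the electronic energy at B3LYP-D3(BJ)/def2-SVP in the gas phase is 27.8 kcal/mol above the minimum at the reactant end of the path, with H1-O9 at 1.89 Å (bond order 0.05), H1-C1 at 1.10 Å (0.87), C4-N5 at 2.20 Å (0.40).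

Where does the transition state lie, then, in the stretch where these bonds change? 82% of the stretch of the path in which the bonds change lies before the transition state. How high is that saddle point? The calculation finds a barrier of 42.5 kcal/mol above the minimum at the reactant end of the path, in electronic energy at B3LYP-D3(BJ)/def2-SVP in the gas phase. Set beside it stands a barrier of 46.7 kcal/mol above the minimum at the reactant end of the path, in electronic energy at ωB97M-V/def2-TZVP//B3LYP-D3(BJ)/def2-SVP in the gas phase. And how far have C4-N5, H1-C1 and H1-O9 come there? Judged by how far the bond changes have come at the transition state, 61% on average (under 40% early, over 60% late), the transition state is late; the per cent of the stretch says where it lies on the way, which is another measure.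

Is an average to be trusted, when it can hide one bond running ahead of another? Does C4-N5 really keep pace with H1-O9? Along the path C4-N5 changes before H1-O9. And against H1-C1, the other bond that has to break? Along the path C4-N5 changes before H1-C1. Which of those two stands further along at the transition state itself? At the transition state, C4-N5 is further along than H1-C1. Do the two bonds to H1 part company, then? Along the path H1-C1 and H1-O9 change together. Along the path the bonds change in one stage.

H1 is the atom to press once more: does it truly leave C1 for O9, and what is left of C4-N5? At 99% of the stretch of the path in which the bonds change, the electronic energy at B3LYP-D3(BJ)/def2-SVP in the gas phase is 30.4 kcal/mol above the minimum at the reactant end of the path, with H1-O9 at 0.99 Å (bond order 0.75), H1-C1 at 1.77 Å (0.09), C4-N5 at 2.43 Å (0.04). The point at 99% of that stretch is not the path's end: its energy stands 12.5 kcal/mol above the minimum at the product end of the path. The step comes out with a 17.9 kcal/mol reaction energy between the minima at the two ends of the path, in electronic energy at B3LYP-D3(BJ)/def2-SVP in the gas phase.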